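The isobutyl member: `CC(C)/[CH:4]=[S+:8]/[O-:5].CC(C)C[C:7]#[CH:2]>>CC(C)C[C:7]1=[CH:2][C@@H:4](C(C)C)[S:8][O:5]1`

The 2-pyridyl member: `CC(C)/[CH:4]=[S+:8]/[O-:5].c1ccc([C:7]#[CH:2])nc1>>CC(C)[C@H:4]1[S:8][O:5][C:7](c2ccccn2)=[CH:2]1`

The pair shown is made of two reactions of a single class: from left to right as drawn, a 1,3-dipolar cycloaddition of a sulfine (a thiocarbonyl oxide) to an alkyne each time.

One change only between the two: the isobutyl member carries an isobutyl group on C7 of the alkyne, and the 2-pyridyl member carries a 2-pyridyl group in that position. Left-hand side of each reaction: two molecules, the sulfine, with an isopropyl group on C4, a C4-S8 double bond and O5 on S8, and the terminal alkyne, with a triple bond between C7 and C2. Right-hand side: one molecule, a five-membered ring made of C4, S8, O5, C7 and C2. Two bonds are new there: C4-C2 and O5-C7. C4-S8 drops to a single bond, and C2-C7 drops to a double bond. No link between labelled atoms is lost outright, and the formal charges on S8 and O5 are gone. The changed group sits directly on an atom whose bonds change: on the left-hand side on C7 as an alkyne carbon, on the right-hand side on C7 as a ring carbon, bonded to O5 and C2. The isobutyl group is attached through its methylene carbon, the 2-pyridyl group through the ring carbon next to its ring nitrogen.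

Reactants and products keep their gas-phase structures, and the solvent model is applied to these in a single-point calculation; both reaction energies are defined alike: the difference between the separate, relaxed molecules of the two sides, with the left-hand side subtracted; neither the kind of energy nor the level changes: each number is an electronic reaction energy at B3LYP-D3(BJ)/def2-SVP; two reaction energies within 1.0 kcal/mol of each other are too close to call; otherwise the more negative one is named as the lower. The isobutyl member has a reaction energy of -68.0 kcal/mol in the gas phase, the 2-pyridyl member one of -70.8 kcal/mol; the difference comes to 2.8 kcal/mol, and the lower value belongs to the 2-pyridyl member. In a conductor-like polarizable continuum model of toluene, -65.1 kcal/mol is computed as the reaction energy of the isobutyl member, -67.4 kcal/mol as that of the 2-pyridyl member; the 2-pyridyl member's reaction energy is the lower of the two, by 2.3 kcal/mol. The 2-pyridyl member's reaction energy less the isobutyl member's equals the energy of an exchange on paper, in which the 2-pyridyl member's reaction runs forwards and the isobutyl member's backwards. From the gas phase to the conductor-like model of toluene, +2.9 kcal/mol is the shift of the isobutyl member's reaction energy and +3.4 kcal/mol that of the 2-pyridyl member's; the difference was -2.8 kcal/mol and becomes -2.3 kcal/mol: a change of 0.5 kcal/mol. From 461 reactions of this class 566 pairs were formed and counted: a reaction energy shifts by 2.5 kcal/mol in the median, a difference by 0.3 kcal/mol (sizes only); eight in ten differences change by 0.5 kcal/mol at most; a lower member can be named in the gas phase in 435 pairs: in the conductor-like model of toluene the same member is lower in 422, the other in none, and the call is too close in 13; this pair is part of that count. If a further pair from the class is to be judged, the difference in the conductor-like model of toluene can be put equal to the one in the gas phase, a rule that is off by 0.5 kcal/mol or less eight times out of ten; of the 435 ranked pairs the ranking survives in 422; single reaction energies are shifted at least twice as much, 2.5 kcal/mol against 0.3 kcal/mol in the median; the counts compare one setting with the other and give no verdict on the continuum model. This pair's own difference changes by 0.5 kcal/mol between the two settings, within the rule's 0.5 kcal/mol; and the 2-pyridyl member keeps the lower reaction energy from the gas phase to the conductor-like model of toluene.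

How often such an estimate holds was counted on some computed cases of the class; for further cases it may hold less often.

A basis as small as def2-SVP describes oxidised sulfur poorly. With the geometries unchanged, a better level, ωB97M-V/def2-TZVP, gives gas-phase reaction energies of -55.0 kcal/mol for the isobutyl member and -57.3 kcal/mol for the 2-pyridyl member.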